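`C[C:6]#[N+:3][S-:9].C1CC[C:4](=[O:7])C1`

Bonds C6-O7 and S9-C4 are the two to be made in `C[C:6]#[N+:3][S-:9].C1CC[C:4](=[O:7])C1>>C[C:6]1=[N:3][S:9][C:4]2(CCCC2)[O:7]1`.

As drawn, from left to right, this step is a 1,3-dipolar cycloaddition of a nitrile sulfide to a carbonyl group.

Which bonds of the two molecules change? The drawn structures show two of them. C6-N3 drops from a triple to a double bond, and O7-C4 drops from a double to a single bond. Both atoms of each pair stay joined, and the drawing has no bond that breaks.

What is the first molecule? The nitrile sulfide `C[C:6]#[N+:3][S-:9]` is an open chain of four heavy atoms: the methyl carbon, C6, N3 and S9. C6 bears the methyl group and is triply bonded to N3. N3 carries a formal positive charge and a single bond to S9. S9 stands at the end of the chain with a formal negative charge, and the molecule as a whole is neutral.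

What is the second? The ketone `[O:7]=[C:4]1CCCC1` is a five-membered ring of carbon atoms. C4 is its carbonyl carbon, O7 is the carbonyl oxygen, and two ring methylene groups flank C4. The ring has four methylene groups and no other substituent.

Which end meets which? C6, at one end of the three-atom unit C6, N3, S9, is joined to O7. S9, at the other end, is joined to C4. N3, in the middle, takes no new bond.

What is new in the product? In `C[C:6]1=[N:3][S:9][C:4]2(CCCC2)[O:7]1` a five-membered ring runs through C6, N3, S9, C4 and O7. C4 is now a spiro centre, shared with the carbocycle and bearing O7 and S9. C6 bears the methyl group, O7 and a double bond to N3, and the formal charges are gone.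

Counted from the separated molecules; in this class two molecules meet at the saddle point; all at B3LYP-D3(BJ)/def2-SVP in the gas phase, the geometries and harmonic frequencies too.

Added here is the change in zero-point energy, the energy that a molecule's vibrations keep even at absolute zero.

In electronic energy 4.4 kcal/mol, with zero-point energy 5.6 kcal/mol: this reaction's correction comes to +1.2 kcal/mol.

In the 42 reactions counted for this class the median correction is +1.2 kcal/mol, four in five from +0.9 kcal/mol to +1.8 kcal/mol.

For a further reaction of the class: its electronic barrier plus 1.2 kcal/mol, margin 0.6 kcal/mol: enough in at least four of five counted reactions.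

For this reaction the sum is 5.6 kcal/mol, the computed barrier 5.6 kcal/mol: a gap of 0.0 kcal/mol, inside the margin.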